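Which bonds have to be made and which broken in `c1ccc([CH2:9][S:6][S@@:7](C2CCC2)=[O:4])cc1>>C1CC([S:7][OH:4])C1.c1ccc([CH:9]=[S:6])cc1`? You read them off the labels: H9-O4 has to form, while H9-C9 and S6-S7 have to break. As drawn, from left to right, this step is a syn elimination of a thiosulfinate over five centres, giving a thiocarbonyl compound and a sulfenic acid.

What stands on the left? One molecule, with two sulfur atoms joined to each other. S6 carries a benzyl group: C9 is a methylene carbon that bears a phenyl ring and two hydrogens, and H9 is the one of these that moves. S7 is drawn as a stereocentre. It bears O4 through a double bond, and it bears a cyclobutane ring through one of the ring carbons. What happens to the reacting atoms on the way across? At the saddle point they form a ring of five atoms: H9, C9, S6, S7 and O4.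

And on the right? You now have two molecules. In the first, C9-S6 rises to a double bond, and C9 now bears the phenyl ring and one hydrogen. In the second, S7-O4 drops to a single bond, and O4 now bears the former H9.

In this class one molecule passes through the saddle point; its barriers here are measured from the reactant at its lowest located minimum, at B3LYP-D3(BJ)/def2-SVP, on that level's own geometries and harmonic frequencies, the gas ideal at 1 atm, 298.15 K. To the electronic barrier are added the changes in zero-point energy and thermal enthalpy and the entropy term, which is minus the temperature times the change in entropy. The electronic barrier of this step, 15.0 kcal/mol, becomes 11.9 kcal/mol in free energy: the correction amounts to -3.1 kcal/mol. 96 steps of the class are counted: their median correction is -3.2 kcal/mol, and four of five run from -4.1 kcal/mol to -2.8 kcal/mol; this step's correction lies inside that range. Expect a further step's barrier in free energy to be its electronic barrier less 3.2 kcal/mol, with a margin of 0.9 kcal/mol, as in at least four of five counted steps of the class. Applied here the rule yields 11.8 kcal/mol, the calculation 11.9 kcal/mol; that leaves 0.1 kcal/mol, which is inside the margin. A basis as small as def2-SVP describes oxidised sulfur poorly. With the geometries unchanged, a better level, ωB97M-V/def2-TZVP, gives this step an electronic barrier of 26.3 kcal/mol.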